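`CS(=O)(=O)/[CH:1]=[CH:9]/C.CC(C)[C:8](=[O:4])[O:7][OH:6]>>CS(=O)(=O)[C@H:1]1[C@H:9](C)[O:6]1.CC(C)[C:8]([OH:4])=[O:7]`

`C/[CH:9]=[CH:1]/CO.CC(C)[C:8](=[O:4])[O:7][OH:6]>>C[C@H:9]1[C@H:1](CO)[O:6]1.CC(C)[C:8]([OH:4])=[O:7]`

Each of the two reactions drawn here, read from left to right, is an epoxidation of an alkene by a peracid (the Prilezhaev reaction).

Only the group on C1 differs between the two drawings. The methylsulfonyl member has a methylsulfonyl group on C1, attached through sulfur; the hydroxymethyl member has a hydroxymethyl group there, attached through its methylene carbon, with the hydroxyl oxygen one atom out. Each alkene has C1 and C9 as its double-bonded carbons, with a methyl group on C9. The oxidant is the same peracid in both reactions: an isopropyl group on the carbonyl carbon C8, the carbonyl oxygen O4, and a peroxy chain running from O7 to O6, which carries H6. O6 is the oxygen the alkene receives. C1-O6 and C9-O6 form, H6-O4 forms, and O6-H6 and O6-O7 break. C9-C1 drops to a single bond, O7-C8 rises to a double bond, and C8-O4 drops to a single bond. The changed group sits directly on a reacting atom: C1 gains the new bond to O6. The products are an epoxide, a three-membered ring carrying the methyl group on one carbon and the changed group on the other, and a carboxylic acid.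

All barriers here are electronic energies from one level, B3LYP-D3(BJ)/def2-SVP; a gap is called only where it is larger than 1.0 kcal/mol; no structure is optimised anew in the solvent model: the geometries are the gas-phase ones; the zero of both barriers is the separated molecules.

In the gas phase one finds a barrier of 12.7 kcal/mol for the methylsulfonyl member and of 6.6 kcal/mol for the hydroxymethyl member; the gap is 6.1 kcal/mol, and the lower barrier is the hydroxymethyl member's.

The methylsulfonyl member's barrier stands at 13.2 kcal/mol and the hydroxymethyl member's at 6.8 kcal/mol in a conductor-like polarizable continuum model of toluene: the hydroxymethyl member has the lower barrier, by 6.4 kcal/mol.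

The barriers move by +0.5 kcal/mol for the methylsulfonyl member and by +0.2 kcal/mol for the hydroxymethyl member between the gas phase and the conductor-like model of toluene; the gap between the two, counted as the hydroxymethyl member's barrier less the methylsulfonyl member's, changes from -6.1 kcal/mol to -6.4 kcal/mol, by 0.3 kcal/mol.

Over 549 counted pairs, made of 402 reactions of this class, 0.8 kcal/mol is the median size of a barrier's move and 0.3 kcal/mol that of a gap's; eight of ten gaps move by 0.7 kcal/mol or less; 388 of the pairs have a gap that is called in the gas phase: in the conductor-like model of toluene the order is kept in 357 of these, turned round in none and too close to call in 31; this pair is one of those counted.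

Turning to a further pair of the class, carry the gap over from the gas phase to the conductor-like model of toluene unchanged and allow 0.7 kcal/mol, which covers eight cases of ten; against a gap's 0.3 kcal/mol, a barrier's own median move is 0.8 kcal/mol: twice as much or more; none of these numbers says how accurate the continuum model is.

The gap of this pair moves by 0.3 kcal/mol, which lies within the 0.7 kcal/mol that covers eight cases of ten; the hydroxymethyl member has the lower barrier in the gas phase and in the conductor-like model of toluene alike: the order holds.

How often such an estimate holds was counted on some computed cases of the class; for further cases it may hold less often.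

B3LYP-D3(BJ)/def2-SVP puts the gas-phase barriers too low. On the same geometries ωB97M-V/def2-TZVP gives gas-phase barriers of 25.5 kcal/mol for the methylsulfonyl member and 19.5 kcal/mol for the hydroxymethyl member, though it may overshoot there.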